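A: Here is the step I am stuck on, `[O-:2][C@]([NH2+:3]CCC)(c1cc(C)cc(c1NC(=O)c1sccc1S(Nc1onc(c1Cl)C)(=O)=O)C)OCC(F)(F)F.c1cc[c:4]([nH:7]c1)=[O:6]>>O([C@](c1c(c(C)cc(C)c1)NC(=O)c1c(ccs1)S(Nc1onc(c1Cl)C)(=O)=O)([NH:3]CCC)[OH:2])CC(F)(F)F.[OH:6][c:4]1cccc[n:7]1`. What does the pyridone do in it, and how large is the barrier?

B: Between which atoms do H7 and H3 sit at the transition state? To answer that, read the structures on each side of the arrow.

On the left, the substrate has a central carbon that bears O2, with a formal negative charge, and N3, with a formal positive charge. That carbon also carries the trifluoroethoxy group and an aryl ring, and N3 carries a propyl chain. The pyridone is a six-membered ring. Its N7 bears H7, and its C4 bears O6 through a double bond. N7 and C4 are neighbours, so the pyridone offers two adjacent sites, one that receives a hydrogen and one that gives a hydrogen.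

On the right, O2 bears the former H7, O6 bears the former H3, and N7 carries no hydrogen. Two bonds form, O2-H7 and H3-O6, and two break, N3-H3 and N7-H7. O6-C4 becomes a single bond. The change drawn is a proton relay by way of 2-pyridone which converts a zwitterionic tetrahedral adduct into the neutral one.

Which breaking bond has stretched further, and which forming bond is nearer its final length? Begin with the bonds that break: the reactant has N3-H3 at 1.05 Å at the reactant end of the path and N7-H7 at 1.04 Å at the reactant end. At the saddle point, N7-H7 in the transition structure, 1.36 Å, is longer than N3-H3, 1.11 Å.

Now the bonds that form. The product has O2-H7 of length 1.00 Å at the product end of the path and H3-O6 at 1.00 Å at the end of the path. At the transition state, H3-O6 at the saddle, 1.47 Å, is longer than O2-H7, 1.15 Å.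

Lengths of different bonds are awkward to compare, so we also ask how much bonding each hydrogen shares with its two neighbours. Here, bond orders are Wiberg's, by GFN2-xTB. Around H7, the saddle point has an N7-H7 bond order of 0.35 in the transition state and an O2-H7 bond order of 0.51. Around H3, it has an N3-H3 bond order of 0.68 and an H3-O6 bond order of 0.20. And what of the ring carbon that holds O6? The transition state has an O6-C4 bond order of 1.38.

That leaves your second question: how high is this saddle point? The origin of energies and geometries is a neural network potential, OrbMol v2. Barriers start from the reactant-side minimum, as gas-phase free energy (298 K, 1 atm, low modes treated after Grimme), save where noted; in that minimum the molecules lie together as one complex. For this step the computation returns a barrier of 2.9 kcal/mol. And where does the step come out? Its balance is a reaction energy of -0.6 kcal/mol from one end of the path to the other, the products staying together as one complex. A single initial conformer underlies the barrier. The potential was fitted to ωB97M-V/def2-TZVPD. To match DFT on similar steps, the energy of the saddle point was lowered by three tenths of a kcal/mol.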